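At the transition state of the step below, how long are the forming and breaking bonds, how far has each changed, and how large is the barrier?

The step is `c1nc(cc(OC)n1)N1CCC(CC1)[N:5](C)Cc1ccc(cc1)C#N.C[CH2:7][Br:8]>>COc1cc(N2CCC([N@+:5](C)(Cc3ccc(C#N)cc3)[CH2:7]C)CC2)ncn1.[Br-:8]`. The change drawn is a substitution of halide by a tertiary amine. One bond forms, N5-C7, and one breaks, C7-Br8. N5 carries three carbon groups: a methyl group, a benzyl group with a cyano group on its benzene ring, and a carbon of a saturated ring. That ring has six members, one of them a nitrogen, and this nitrogen is bonded to a pyrimidine ring bearing a methoxy group. C7 is the methylene carbon of the bromoethane, and it carries a methyl group and Br8. In the product N5 carries four carbon groups and a formal positive charge, and Br8 is a bromide ion.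

How long are the two bonds? In the reactants the bromoethane has C7-Br8 at 1.96 Å at the reactant end of the path. The optimised saddle point has lengths of 1.99 Å for N5-C7 and 2.57 Å for C7-Br8 in the transition structure. The computed product has N5-C7 measuring 1.53 Å at the product end of the path.

How far has each bond changed at the saddle point? For this question, GFN2-xTB yielded both the charges and the Wiberg bond orders. The computation shows an N5-C7 bond order of 0.37 at the saddle point and a C7-Br8 bond order of 0.50.

Which partner supplies charge, and which receives it? In the computed structure, the substrate has given up charge at the transition state, and the bromoethane has taken up charge at the saddle point.

How high is the step? The origin of both energies and geometries is the neural network potential OrbMol v2. For the energy, energies are gas-phase electronic energy, counted from the complex of both partners, where nothing else is named. The calculation gives this step a barrier of 35.9 kcal/mol. The path started from a single initial conformer. The potential mimics ωB97M-V/def2-TZVPD.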